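Take the drawing and look at what sits on and next to the reacting atoms: `N#C[C:8]1=[C:1](C#N)[C@@:9]2(c3cccnc3)[CH:4]=[CH:3][C@@H:5]1[CH2:6][CH2:10]2>>N#C[c:8]1[c:1](C#N)[c:9](-c2cccnc2)[cH:4][cH:3][cH:5]1.[CH2:6]=[CH2:10]`. As drawn, from left to right, this step is a retro-Diels-Alder loss of an alkene from a bicyclooctadiene to an arene. The reactant is a bicyclic compound whose two bridgehead carbons, C9 and C5, are linked by three bridges of two carbons each. One bridge is C1 and C8, joined by a double bond, and each of these carbons bears a cyano group. C1 is attached to C9, and C8 is attached to C5. The second bridge is C4 and C3, also joined by a double bond, and each of these carbons bears one hydrogen. C4 is attached to C9, and C3 is attached to C5. The third bridge is C10 and C6, two methylene carbons joined by a single bond, with C10 attached to C9 and C6 attached to C5. Bridgehead C9 bears no hydrogen: its fourth bond goes to a pyridine ring, through the ring carbon next but one to the nitrogen. Bridgehead C5 bears one hydrogen. Two bonds break: C9-C10 and C5-C6. C6-C10 rises to a double bond, and the methylene bridge leaves as ethene, `C=C`. The other six carbons, C9, C1, C8, C5, C3 and C4, remain as the benzene ring of `N#C[c:8]1[cH:5][cH:3][cH:4][c:9](-c2cccnc2)[c:1]1C#N`. In that ring C9-C1, C9-C4, C8-C5 and C5-C3, single in the reactant, gain double-bond character, and C1-C8 and C3-C4, double in the reactant, become ring bonds of the same kind. The new arene carries the pyridine ring on C9, cyano groups on C1 and C8, and one hydrogen each on C3, C4 and C5. Geometries from B3LYP-D3(BJ)/def2-SVP; on them electronic energies in the gas phase, barriers from the reactant at its lowest located minimum. The barrier of this step: 28.0 kcal/mol at B3LYP-D3(BJ)/def2-SVP; 34.9 kcal/mol at ωB97M-V/def2-TZVP; the move, +6.9 kcal/mol. The class's own record, 78 steps computed alike: a median move of +6.8 kcal/mol, eight of ten from +6.0 kcal/mol to +8.0 kcal/mol: this step lies inside that span. In eight of ten or more of these steps the class's median, added to the barrier at B3LYP-D3(BJ)/def2-SVP, gave the barrier at ωB97M-V/def2-TZVP to within 1.2 kcal/mol: on a next step of the class computed alike allow for that much. For this step too the sum came within the allowance: 34.8 kcal/mol, 0.1 kcal/mol from its barrier at ωB97M-V/def2-TZVP.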